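Let's begin with what our forecaster had on the desk: the structures, the bonds that change, the level of theory, the medium and the question. It had no number from the calculation, and you start from the same place. Here is the step: `Fc1ccc([C:5]#[N+:9][CH2-:4])cc1.COC(=O)C[C:7]#[CH:6]>>COC(=O)C[C:7]1=[CH:6][C:5](c2ccc(F)cc2)=[N:9][CH2:4]1`. As drawn, from left to right, this step is a 1,3-dipolar cycloaddition of a nitrile ylide to an alkyne. Partner A is `[CH2-:4][N+:9]#[C:5]c1ccc(F)cc1`, which bears C4, C5 and N9, and partner B is `[CH:6]#[C:7]CC(=O)OC`, which bears C6 and C7.

Read the drawing with me. In partner A, C4 is a methylene end with a formal negative charge, N9 carries the formal positive charge, and C5 bears the fluorophenyl ring. In partner B, C6 is the terminal carbon of the triple bond, and C7 carries the methylene that leads on to the ester group. Which bonds must form? C5-C6 and C4-C7. The product has a five-membered ring. Its ring atoms are C4, C5, C6, C7 and N9.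

What would you say from that alone? The forecaster reasoned that the ylide would be a strongly nucleophilic dipole. It reasoned, probably mistakenly, that C4 would be the nucleophilic end and C5 the electrophilic end: in a nitrile ylide of this kind, the nucleophilic end is usually the nitrile carbon, C5. The forecaster judged that the alkyne would be essentially unactivated. It expected the ester group to pull only mildly on C7 across the methylene. The forecaster expected the flow of electrons from the dipole to make C4-C7 the shorter of the two forming bonds at the transition state, with C5-C6 the longer. The forecaster judged that so reactive a dipole should face a low barrier from the complex. It inferred that the transition state should be early, with both forming bonds still long.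

Now to the calculation. The saddle point has a single imaginary frequency of 327i cm-1, and the path has a single stage. How long are the new bonds? The closed ring gives you the scale, with a C5-C6 distance of 1.48 Å at the product end of the path and a C4-C7 distance of 1.51 Å. Back along the path, the optimised structure has a C5-C6 distance of 2.45 Å at the transition state. The forecast of 2.68 Å for C5-C6 is 0.23 Å longer than the calculated value. Turn to the other new bond, and you find a C4-C7 distance of 2.52 Å. The forecast of 2.22 Å for C4-C7 is 0.30 Å shorter than the calculated value.

And how far have the bonds come? By bond order is meant the Wiberg bond order in the IAO basis, by charge the IAO charge, at B3LYP-D3(BJ)/def2-SVP. The bond order of C5-C6 at the transition state, 0.22, and that of C4-C7, 0.19, are about the same. The two forming bonds have made 19% of their change in bond order on average at the transition state, and at the transition state, C4-C7 and C5-C6 are about equally far along. The computed structure also has a synchronicity of 1.00 at the transition state. Among the bonds already in place, you see a C6-C7 bond order of 2.65 at the transition state and a C4-N9 bond order of 1.49. What about the motion across the saddle? C5-C6 makes up 26% of the stretching of the two forming bonds in the imaginary mode, and C4-C7 makes up 74% of the stretching of the two forming bonds in the imaginary mode. The blind forecast that the transition state would be early holds: this is an early transition state.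

What about the electrons at this point? Partner A has given up 0.11 e of charge at the transition state, and partner B has taken up 0.11 e of charge at the transition state. On the orbital side, the gap from the HOMO of partner A to the LUMO of partner B at B3LYP-D3(BJ)/def2-SVP, 5.6 eV, is smaller than the gap from the HOMO of partner B to the LUMO of partner A at B3LYP-D3(BJ)/def2-SVP, 5.9 eV.

That leaves the energies, and you need their convention. Unless the sentence names something else, read every energy as electronic energy at ωB97X-D/def2-TZVP on geometries from B3LYP-D3(BJ)/def2-SVP in the gas phase and every barrier as measured from the complex of the two partners. Start with the price of reshaping the two molecules: the electronic distortion energy of partner A at B3LYP-D3(BJ)/def2-SVP in the gas phase, 9.3 kcal/mol, is larger than that of partner B, 8.0 kcal/mol. Against that stands an electronic interaction energy of -12.4 kcal/mol between the two distorted partners at the transition state at B3LYP-D3(BJ)/def2-SVP in the gas phase. For the step as a whole, the path ends with a reaction energy that comes to -92.5 kcal/mol in electronic energy between the minima at the two ends of the path at ωB97X-D/def2-TZVP//B3LYP-D3(BJ)/def2-SVP in the gas phase. So how high is the climb? One set of structures, the saddle point and the minima on both sides as optimised at B3LYP-D3(BJ)/def2-SVP, gives a barrier in electronic energy above the complex of the two partners in the gas phase of 11.9 kcal/mol at B3LYP-D3(BJ)/def2-SVP, 10.8 kcal/mol at B3LYP-D3(BJ)/6-31G(d), 10.9 kcal/mol at PBE0-D3(BJ)/def2-TZVP, 13.5 kcal/mol at ωB97M-V/def2-TZVP and 14.1 kcal/mol at ωB97X-D/def2-TZVP. The blind forecast of 12.0 kcal/mol for the barrier in electronic energy above the complex of the two partners at ωB97X-D/def2-TZVP//B3LYP-D3(BJ)/def2-SVP in the gas phase lies 2.1 kcal/mol under the calculated value.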